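In `N#C[C:3]1(C#N)[CH2:6][N:9]1c1ccc(-c2cccnc2)cc1>>N#C[C-:3](C#N)[N+:9](c1ccc(-c2cccnc2)cc1)=[CH2:6]`, the bond that has to break is C3-C6, and no pair of atoms that stood apart in the reactant becomes bonded. N9-C6 stays in place and rises to a double bond. The three-membered ring of the reactant is gone in the product. C3 bears two cyano groups, C6 is a methylene end, and N9 carries a phenyl ring with a pyridine ring at its para position. The drawn product places a formal negative charge on C3 and a formal positive charge on N9.

As drawn, from left to right, this step is a ring opening of an aziridine to an azomethine ylide.

By bond order is meant the Wiberg bond order in the IAO basis, by charge the IAO charge, at B3LYP-D3(BJ)/def2-SVP.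

Several questions stay open. How far has C3-C6 opened at the saddle point? Has N9-C6 gained double-bond character by then, and does the charge on C3 move in the direction of the drawn formal charge? Where between the two ends does the saddle point lie, how high is it, and where does the step end?

Start with the breaking bond. The calculation has C3-C6 measuring 1.52 Å at the reactant end of the path, and the optimised saddle point has C3-C6 measuring 2.01 Å at the transition state. That same structure carries C3-C6 with a bond order of 0.51 and N9-C6 with a bond order of 1.23. C3-C6 has made 58% of its change in bond order. Along the path, the transition state is central, and the path has a single stage.

Now the charges, taken at both ends of the breaking bond. For the atom that the drawing makes negative, the computed values pair C3 with a charge of 0.05 e at the reactant end of the path with C3 with a charge of -0.04 e at the transition state. The methylene end, for its part, shows C6 with a charge of -0.12 e at the reactant end of the path beside C6 with a charge of -0.10 e at the transition state.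

How high is the saddle point, then? Energies are given in free energy (harmonic, 1 atm) at ωB97M-V/def2-TZVP//B3LYP-D3(BJ)/def2-SVP in the gas phase, unless something else is named, and a barrier is counted from the minimum at the reactant end of the path. Across the functionals tried on these structures, keeping the structures of the saddle point and of the minima on both sides as B3LYP-D3(BJ)/def2-SVP gave them, the barrier in free energy (harmonic, 1 atm) above the minimum at the reactant end of the path in the gas phase is 22.9 kcal/mol at B3LYP-D3(BJ)/def2-SVP, 31.1 kcal/mol at M06-2X/def2-TZVP, 26.5 kcal/mol at PBE0-D3(BJ)/def2-SVP, 29.4 kcal/mol at ωB97X-D/def2-TZVP and 31.0 kcal/mol at ωB97M-V/def2-TZVP.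

Does a continuum medium alter this picture of the climb? For the polar case, going from the gas phase to the SMD (solvation model based on density) continuum model of acetonitrile at B3LYP-D3(BJ)/def2-SVP, in electronic energy, lowers the barrier, counted from the reactant at its lowest located minimum, by 1.9 kcal/mol. For the nonpolar case, going from the gas phase to the SMD (solvation model based on density) continuum model of toluene at B3LYP-D3(BJ)/def2-SVP, in electronic energy, lowers the barrier, counted from the reactant at its lowest located minimum, by 1.3 kcal/mol.

Where does the step end? The opened form lies at the close of the path, with a reaction energy in free energy (harmonic, 1 atm) between the minima at the two ends of the path at ωB97M-V/def2-TZVP//B3LYP-D3(BJ)/def2-SVP in the gas phase that comes to 6.5 kcal/mol.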